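Take the bonds that have to be made and broken, and read them off the labels in this reaction: `CC[C@@H:4](C(F)(F)F)[C:5](=O)[CH:8]=[N+:3]=[N-:9]>>CC[C@@H:4](C(F)(F)F)[CH:8]=[C:5]=O.[N:3]#[N:9]`. As drawn, from left to right, this step is a Wolff rearrangement.

One new single bond has to form, C4-C8. Two bonds have to break, C4-C5 and C8-N3. Two further bonds change their order as drawn: C5-C8 rises to a double bond, and N3-N9 rises to a triple bond.

What are you looking at on the left? It is a diazo ketone. C5 is the carbonyl carbon: it bears the oxygen, with C4 on one side and C8 on the other. C8 carries one hydrogen and the diazo unit, in which N3 has the formal positive charge and N9 the formal negative charge.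

And what sits at C4? This atom is a stereocentre with four different substituents: a hydrogen, an ethyl group, a trifluoromethyl group and the carbonyl carbon C5.

Which carbon changes its partner? C4 does. It is bound to C5 on the left and to C8 on the right, and it keeps its hydrogen, its ethyl group and its trifluoromethyl group. The stereo mark at C4 is the same in the drawn product, with C8 in the place of C5.

How many molecules stand on the right? Two. One is a ketene: C8 now bears C4 and its hydrogen, and C5 bears a double bond to C8 and a double bond to the oxygen. The other is the neutral nitrogen molecule, made of N3 and N9.

Geometries from B3LYP-D3(BJ)/def2-SVP; on them electronic energies in the gas phase, barriers from the reactant at its lowest located minimum. From B3LYP/def2-SVP to B3LYP-D3(BJ)/def2-SVP this step's barrier goes from 44.0 kcal/mol to 44.4 kcal/mol: by +0.4 kcal/mol. Over 97 steps of the class, computed alike, that change has a median of 0.0 kcal/mol; its middle eight tenths run from -0.7 kcal/mol to +0.8 kcal/mol: this step lies inside that span. Between B3LYP/def2-SVP and B3LYP-D3(BJ)/def2-SVP the class's median move is small, 0.0 kcal/mol: on a next step of this class computed alike it is the allowance that counts: 0.8 kcal/mol around the barrier at B3LYP/def2-SVP with the median added, as in eight of ten or more of these steps. This step's own sum, 44.0 kcal/mol, misses its barrier at B3LYP-D3(BJ)/def2-SVP by 0.4 kcal/mol: within the allowance. On the same geometries the more reliable ωB97M-V/def2-TZVP gives this step a barrier of 34.0 kcal/mol.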